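The forecaster thought first of a four-centre exchange of two single bonds between closed-shell molecules. The two reactants are `C=[CH2:9]` and `[H]/N=[CH:3]\[N:6](C)O`, and the products are `C=[CH:9][N:6](C)O` and `N=[CH2:3]`. Read off the drawings, the changes are these. C9-H9 breaks in the alkene and N6-C3 breaks in its partner. N6-C9 forms in the one product and C3-H9 forms in the other. The four reacting atoms make up a ring of four atoms at the transition state.

The forecaster reasoned that nothing in the drawn structures would help such an exchange, there being no metal, no acid and no radical character. It reasoned that an exchange of this kind should be electronically unfavourable, so the barrier was expected to be very high. The forecaster judged the vinylic carbon-hydrogen bond to be strong. The bond from N6 to C3 was thought to be strengthened by conjugation of the nitrogen lone pair with the neighbouring carbon-nitrogen double bond, and the hydroxyl group on N6 was expected to weaken that donation somewhat. Some relief was expected from the lone pair on N6 attacking C9 with the help of the alkene pi system. The forecaster pictured H9 going over to C3 with some hydride character. From the range that it thought usual for uncatalysed exchanges of this type, the forecaster chose a value in the lower part of that range.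

On geometry, the forecaster expected the hydrogen to sit between the two carbon atoms, and it expected H9 to lean somewhat toward C9. The distance from C3 to H9 should therefore be a little long, in the forecaster's view. The new bond from N6 to C9 was expected to be stretched well beyond an ordinary single bond, and the forecaster thought that the small ring would limit the stretch. The forecaster judged both bond-forming events to be comparably advanced and assumed a small energy change, so it expected a central transition state.

The saddle point and the energies are the RGD1 data set's: electronic energies at B3LYP-D3/TZVP in the gas phase, each side as the set optimised it, each molecule on its own. The set assigned the saddle point to this reaction with a trained classifier and reports no path followed from it at a DFT level. Bond orders (Wiberg, IAO basis) and IAO charges are ours, at B3LYP-D3(BJ)/def2-SVP on the set's geometries.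

The geometry of the four-membered ring comes first. For the hydrogen and the carbon that receives it, the optimised saddle point has C3-H9 measuring 1.60 Å at the transition state, beside C9-H9 measuring 1.51 Å. On that forming contact, the forecast of 1.40 Å for C3-H9 came out 0.20 Å too short. The nitrogen is the other corner of interest, and the same structure shows N6-C9 measuring 1.49 Å, with N6-C3 measuring 1.61 Å. The forecast of 1.75 Å for N6-C9 came out 0.26 Å too long.

The bond orders describe the same picture in another measure. For the two forming bonds, the bond order of C3-H9 at the transition state, 0.32, is smaller than that of N6-C9, 0.90. For the two breaking bonds, the bond order of N6-C3 at the transition state, 0.72, is larger than that of C9-H9, 0.39. Each bond's share of its change between the reactant side and the product side can be set beside these values: N6-C9 has made 79% of its change in bond order at the transition state, and C9-H9 has made 59% of its change in bond order. The remaining pair reads as follows: N6-C3 has made 36% of its change in bond order, and C3-H9 has made 35% of its change in bond order. The forming bonds are thus less evenly advanced than the forecaster expected, with N6-C9 well ahead of C3-H9. Within the ring, N6-C9 is further along than C9-H9 at the transition state, and at the transition state, N6-C3 and C3-H9 are about equally far along. These shares describe the one structure at the saddle point and say nothing about when any bond changes. Averaging gives a single figure: on average the four forming and breaking bonds stand at 52% of their change in bond order at the transition state. As to where the saddle point lies between the two sides, the blind forecast that the transition state would be central holds: the saddle point is central.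

The energies remain. Between the two sides the data set has a reaction energy that comes to 8.5 kcal/mol. For the back reaction it has a 74.3 kcal/mol reverse barrier above the separate products. In the forward direction the calculation finds a barrier above the separate reactants that comes to 82.8 kcal/mol. Against that figure, the blind forecast of 92.0 kcal/mol for the barrier came out 9.2 kcal/mol too high.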